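How evenly does the transition state share its hydrogen between two carbons in `Clc1ccccc1[C:3]#[N+:9][CH-:10]/[CH:4]=[CH:8]\[CH3:6]>>Clc1ccccc1/[CH:3]=[N:9]/[CH:10]=[CH:4]\[CH:8]=[CH2:6]`?

The step drawn here, read from left to right, is a [1,6] shift of hydrogen from a methyl group, cis to the dipole on the far carbon of the vinyl group, to the nitrile carbon of a C-vinyl nitrile ylide, giving a 2-azatriene.

The drawn reactant is a chain that reads C3, N9, C10, C4, C8, C6. C3 is triply bonded to N9 and also carries an aryl ring, with a chlorine on the ring carbon next to the one bound to C3. N9 bears a formal positive charge and C10 a formal negative one, while C6 is a methyl carbon holding H6. Comparing the two drawings, H6-C3 forms and H6-C6 breaks. Within the chain, C6-C8 rises to a double bond, C8-C4 drops to a single bond, C4-C10 rises to a double bond and C3-N9 drops to a double bond.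

Several questions are open at this stage. How long are the two bonds to H6 at the saddle point, how far has each changed, and where does that point lie between the ends of the path? The calculation places the hydrogen at H6-C6 at 1.10 Å at the reactant end of the path and H6-C3 at 1.10 Å at the product end of the path. The optimised saddle point has H6-C3 at 1.44 Å and H6-C6 at 1.28 Å at the transition state.

Lengths alone leave the progress of each bond open. By bond order is meant the Wiberg bond order in the IAO basis, by charge the IAO charge, at B3LYP-D3(BJ)/def2-SVP. The saddle point carries an H6-C3 bond order of 0.37 at the transition state and an H6-C6 bond order of 0.56. H6-C3 has made 40% of its change in bond order, and H6-C6 has made 42% of its change in bond order. H6-C6 and H6-C3 are about equally far along at the transition state. The step has a synchronicity of 0.98 at the transition state. Along the chain, the same structure has a C6-C8 bond order of 1.25 at the transition state, a C8-C4 bond order of 1.58 and a C4-C10 bond order of 1.28.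

Does H6 alter its charge on the way to this structure? The calculation assigns H6 with a charge of 0.13 e at the reactant end of the path and H6 with a charge of 0.13 e at the transition state.

As for the location of the saddle point, the transition state is central, and the path has a single stage.

How high is this point, and where does the step end? Unless something else is named, barriers are counted from the minimum at the reactant end of the path and given in electronic energy, in the gas phase, at ωB97M-V/def2-TZVP//B3LYP-D3(BJ)/def2-SVP. Passage over the saddle point requires a 12.8 kcal/mol barrier in electronic energy above the minimum at the reactant end of the path at ωB97M-V/def2-TZVP//B3LYP-D3(BJ)/def2-SVP in the gas phase. The path closes with a reaction energy of -24.1 kcal/mol in electronic energy between the minima at the two ends of the path at ωB97M-V/def2-TZVP//B3LYP-D3(BJ)/def2-SVP in the gas phase.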